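I begin where the forecaster began. It could see the two structures, the bonds that change, the level and the medium. It could see no number of the calculation. I write the step out: `C1CC1[N+:9](=[CH2:2])[O-:4].CCCC[C:8]#[CH:7]>>CCCC[C:8]1=[CH:7][O:4][N:9](C2CC2)[CH2:2]1`. The step drawn here, read from left to right, is a 1,3-dipolar cycloaddition of a nitrone to an alkyne. Partner A is `[CH2:2]=[N+:9]([O-:4])C1CC1`, which bears C2, O4 and N9, and partner B is `[CH:7]#[C:8]CCCC`, which bears C7 and C8.

I read the atoms off. N9 sits between C2 and O4 and carries the cyclopropyl group. N9 bears the formal positive charge, and O4 bears the negative one. C2 is a methylene end. C7 bears a hydrogen, and C8 bears the butyl chain. Two bonds form, C2-C8 and O4-C7. C2-N9 drops to a single bond. The triple bond between C7 and C8 ends up as a double bond. The new ring has five atoms: C2, C8, C7, O4 and N9.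

Now the forecaster's line of thought. It reasoned that C2 meeting the internal carbon C8 would be the less favorable pairing. It expected the butyl chain on C8 and the cyclopropyl group on N9 to get in the way. The forecaster expected O4-C7 to be the more developed bond, since that end is open. It reasoned that carbon-oxygen bonds in these cycloadditions form at shorter separations. C2-C8 should remain the longer of the two. For the barrier, the forecaster thought the linear alkyne would have to bend. It assumed the dipole would lose conjugation as well. It also reasoned that counting from the complex of the two partners would add to the apparent barrier. The forecaster concluded that both bonds would still be long and that the transition state would be central.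

Now to the calculation. The path runs in one stage, and the saddle point has a single imaginary frequency of 418i cm-1. I go to the lengths there. One forming bond shows C2-C8 measuring 2.14 Å at the transition state. The forecast of 2.32 Å for C2-C8 proved 0.18 Å too long. On the oxygen side I find O4-C7 measuring 2.13 Å. The forecast of 2.18 Å for O4-C7 proved 0.05 Å too long, which counts as a hit. In the finished ring I read C2-C8 measuring 1.51 Å at the product end of the path and O4-C7 measuring 1.36 Å.

Next question: how far have these bonds come? The charges are IAO charges and the bond orders are of Wiberg's kind, in the IAO basis, at B3LYP-D3(BJ)/def2-SVP. I see C2-C8 with a bond order of 0.37 at the transition state and O4-C7 with a bond order of 0.32. C2-C8 has made 37% of its change in bond order, and O4-C7 has made 29% of its change in bond order. By this measure, the forecaster's guess that O4-C7 would be the more developed bond does not hold. The two forming bonds have made 33% of their change in bond order on average. The blind forecast that the transition state would be central does not hold: this is an early transition state.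

I write down the three other bonds of the ring: C2-N9 with a bond order of 1.37 at the transition state, C8-C7 with a bond order of 2.47 and N9-O4 with a bond order of 1.23. I turn to the motion across the saddle. C2-C8 makes up 64% of the stretching of the two forming bonds in the imaginary mode, and O4-C7 makes up 36% of the stretching of the two forming bonds in the imaginary mode.

Next the orbitals. The gap from the HOMO of partner B to the LUMO of partner A at B3LYP-D3(BJ)/def2-SVP, 6.5 eV, is smaller than the gap from the HOMO of partner A to the LUMO of partner B at B3LYP-D3(BJ)/def2-SVP, 7.1 eV. Then the charge on each partner. The saddle point has a net charge of 0.02 e on partner A at the transition state and a net charge of -0.02 e on partner B at the transition state.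

Now the energies. Here the level is ωB97M-V/def2-TZVP//B3LYP-D3(BJ)/def2-SVP in the gas phase, energies are told in electronic energy and a barrier is measured from the complex of the two partners, save where something else is named. I start with the whole path, which gives a reaction energy of -40.1 kcal/mol in electronic energy between the minima at the two ends of the path at ωB97M-V/def2-TZVP//B3LYP-D3(BJ)/def2-SVP in the gas phase. Then I split the climb into its parts. The 13.1 kcal/mol of electronic energy to distort partner A, the 10.6 kcal/mol of electronic energy to distort partner B and the electronic interaction energy of -12.6 kcal/mol between them add up to the barrier of 11.1 kcal/mol in electronic energy above the separated molecules at B3LYP-D3(BJ)/def2-SVP in the gas phase. Now I go to the barrier from the complex. One functional on these structures gives a barrier that comes to 15.9 kcal/mol in electronic energy above the complex of the two partners at PBE0-D3(BJ)/def2-SVP//B3LYP-D3(BJ)/def2-SVP in the gas phase. Another gives a barrier that comes to 19.5 kcal/mol in electronic energy above the complex of the two partners at ωB97X-D/def2-SVP//B3LYP-D3(BJ)/def2-SVP in the gas phase. My last number is a barrier that comes to 20.7 kcal/mol in electronic energy above the complex of the two partners at ωB97M-V/def2-TZVP//B3LYP-D3(BJ)/def2-SVP in the gas phase. The blind forecast of 18.5 kcal/mol for the barrier in electronic energy above the complex of the two partners at ωB97M-V/def2-TZVP//B3LYP-D3(BJ)/def2-SVP in the gas phase proved 2.2 kcal/mol too low.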